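The question is how the two ways of cleaving `N#C[C:5]1=[C:3](Br)[C@@H:1]2O[C@H:9]1[CH:2]=[CH:6]2` into a furan ring and an alkyne compare. The cyano group sits on C5 and the bromine on C3, and a double bond joins these two carbons. Next to them stand the bridgeheads: C1 is bonded to C3 and C9 to C5, and an oxygen links C1 and C9. The other two-carbon bridge runs from C1 through C6 and C2 to C9, has a double bond of its own and carries hydrogen alone.

Two paths open from here. One path is `N#C[C:5]1=[C:3](Br)[C@@H:1]2O[C@H:9]1[CH:2]=[CH:6]2>>N#C[c:5]1[c:3](Br)[cH:1]o[cH:9]1.[CH:6]#[CH:2]`. In it C1-C6 and C9-C2 break; the hydrogen-bearing bridge leaves as acetylene and the furan ring keeps both substituents. The other path is `N#C[C:5]1=[C:3](Br)[C@H:1]2O[C@@H:9]1[CH:2]=[CH:6]2>>N#C[C:5]#[C:3]Br.o1[cH:1][cH:6][cH:2][cH:9]1`. In it C1-C3 and C9-C5 break; the substituted bridge leaves as the alkyne carrying the cyano group and the bromine, and the furan ring is left with hydrogens alone. The reactants drawn for the two paths are mirror images, but either enantiomer can take either path.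

From the structures, both paths would gain the same driving force from the new furan ring. The forecaster reasoned that the two paths would differ only through the substituents on the breaking bonds and the leaving alkyne. Acetylene would leave with no help from any substituent. The forecaster argued that the triple bond developing between C3 and C5 would be conjugated with the cyano group and polarized by the bromine. Run backwards, the path that sheds this alkyne should pair furan with an electron-poor alkyne in a good match of frontier orbitals. The forecaster expected that the loss of the substituted bridge would have the lower barrier.

Read every energy as electronic energy at ωB97M-V/def2-TZVP on geometries from B3LYP-D3(BJ)/def2-SVP in the gas phase unless the sentence names something else, and every barrier as measured from the reactant at its lowest located minimum. On the two barriers, the blind forecast that the loss of more substituted bridge path would have the lower barrier does not hold: the barrier in electronic energy above the reactant at its lowest located minimum at ωB97M-V/def2-TZVP//B3LYP-D3(BJ)/def2-SVP in the gas phase on the loss of less substituted bridge path, 43.3 kcal/mol, and that on the loss of more substituted bridge path, 42.5 kcal/mol, are about the same.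

The bond orders are of Wiberg's kind, in the IAO basis, at B3LYP-D3(BJ)/def2-SVP. Turning to the path that sheds acetylene, its saddle point shows 2.20 Å for C1-C6 and 2.13 Å for C9-C2 at the transition state of the loss of less substituted bridge path, with a synchronicity of 0.97 at the transition state of the loss of less substituted bridge path. The two breaking bonds have made 61% of their change in bond order on average at the transition state of the loss of less substituted bridge path. Where the substituted alkyne leaves, the saddle point has 1.93 Å for C1-C3 and 2.54 Å for C9-C5 at the transition state of the loss of more substituted bridge path, with a synchronicity of 0.77 at the transition state of the loss of more substituted bridge path. The two breaking bonds have made 63% of their change in bond order on average at the transition state of the loss of more substituted bridge path. C9-C5 is further along than C1-C3 at the transition state of the loss of more substituted bridge path.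

For the verdict on the barriers, the barrier in electronic energy above the reactant at its lowest located minimum at ωB97M-V/def2-TZVP//B3LYP-D3(BJ)/def2-SVP in the gas phase of the loss of more substituted bridge path and that of the loss of less substituted bridge path lie 0.8 kcal/mol apart, which counts as about the same. The loss of more substituted bridge path and the loss of less substituted bridge path lie too close to name a winner.

What separates the two transition states? On progress, the mean share of their change in bond order that the two breaking bonds have made at the transition state of the loss of less substituted bridge path, 61%, and that at the transition state of the loss of more substituted bridge path, 63%, are about the same. The balance between the two breaking bonds is another matter: the synchronicity at the transition state of the loss of more substituted bridge path, 0.77, is smaller than that at the transition state of the loss of less substituted bridge path, 0.97. For the position along the path, the transition state is late in both paths. On the products' side, the reaction energy in electronic energy between the separate, relaxed molecules of the two sides at ωB97M-V/def2-TZVP//B3LYP-D3(BJ)/def2-SVP in the gas phase on the loss of more substituted bridge path, 22.7 kcal/mol, is higher than that on the loss of less substituted bridge path, 19.4 kcal/mol. The last comparison returns to the barriers: the barrier in electronic energy above the reactant at its lowest located minimum at B3LYP-D3(BJ)/def2-SVP in the gas phase on the loss of less substituted bridge path, 39.2 kcal/mol, is higher than that on the loss of more substituted bridge path, 32.9 kcal/mol.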